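Notes to self, so I can come back to this one. The forecaster could see the structures, the bonds that change, the level, the medium and what was asked. What it could not see was any number of the calculation. The reaction as drawn: `[CH3:8][OH:5].C[C:4](C)=[N:6]c1ccccc1Cl>>[CH2:8]=[O:5].C[CH:4](C)[NH:6]c1ccccc1Cl`. As drawn, from left to right, this step is an uncatalysed transfer of two hydrogens from an alcohol to an imine. Partner A is `[CH3:8][OH:5]`, which bears H5, O5, H8 and C8, and partner B is `C[C:4](C)=[N:6]c1ccccc1Cl`, which bears C4 and N6.

Reading the drawing: C8 carries three hydrogens, one of them H8, and O5 carries H5. On partner B, C4 carries two methyl groups and a double bond to N6, and N6 bears a benzene ring with chlorine on the ortho position. Two bonds form, H8-C4 and H5-N6, and two break, H8-C8 and O5-H5. C8-O5 rises to a double bond and C4-N6 drops to a single bond.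

The forecaster pictured one cyclic transfer in which H5 would go as a proton and H8 as a hydride. It reasoned that the two methyl groups would make C4 reluctant to accept a hydride. The forecaster thought the aryl ring would lower the basicity of N6 and slow the proton transfer. The forecaster judged partner A a poor hydride donor, since the carbonyl it forms would have no stabilising alkyl groups. The forecaster expected the transfer to be costly, since no acid, base or metal would polarise either partner and two strong bonds would have to break at once. The forecaster guessed a figure for the barrier on these grounds. The forecaster reasoned that the step would be close to neutral, since dehydrogenating partner A should cost about what hydrogenating the imine returns. The forecaster concluded that this balance would give a central transition state. It guessed a length for each forming bond, H5-N6 and H8-C4.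

Now the saddle point, which has a single imaginary frequency of 859i cm-1. Of the stretching of the four forming and breaking bonds in the imaginary mode, H8-C4 makes up 38%, and of the stretching of the four forming and breaking bonds in the imaginary mode, O5-H5 makes up 30%.

The optimised structure has H8-C4 measuring 1.51 Å at the transition state, against H8-C4 measuring 1.11 Å at the product end of the path. The blind forecast of 1.42 Å for H8-C4 at the transition state was 0.09 Å too short, which counts as a hit.

The nitrogen end of the ring of atoms shows H5-N6 measuring 1.11 Å, against H5-N6 measuring 1.02 Å at the product end of the path. The blind forecast of 1.30 Å for H5-N6 at the transition state was 0.19 Å too long.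

On the breaking side, the calculation has H8-C8 measuring 1.27 Å, against H8-C8 measuring 1.11 Å at the reactant end of the path. The bond at oxygen comes to O5-H5 measuring 1.45 Å at the transition state, against O5-H5 measuring 0.98 Å at the reactant end of the path.

Next, the bond orders; the charges are IAO charges and the bond orders are of Wiberg's kind, in the IAO basis, at B3LYP-D3(BJ)/def2-SVP. The bond order of H5-N6 at the transition state, 0.65, is larger than that of H8-C4, 0.33, and the bond order of O5-H5 at the transition state, 0.23, is smaller than that of H8-C8, 0.59. H8-C4 has made 36% of its change in bond order at the transition state, and H8-C8 has made 38% of its change in bond order. On the other pair, H5-N6 has made 71% of its change in bond order, and O5-H5 has made 72% of its change in bond order. On average the four forming and breaking bonds stand at 54% of their change in bond order. The blind forecast that the transition state would be central holds: the saddle point is central. Over the whole path, along the path the bonds change in one stage. Between the two molecules, partner A has taken up 0.03 e of charge at the transition state, and partner B has given up 0.03 e of charge at the transition state.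

Now the energies. Energies are given in electronic energy at PBE0-D3(BJ)/def2-SVP//B3LYP-D3(BJ)/def2-SVP in the gas phase, unless something else is named, and a barrier is counted from the separated molecules. Split by partner, the 74.3 kcal/mol of electronic energy to distort partner A, the 11.1 kcal/mol of electronic energy to distort partner B and the electronic interaction energy of -66.2 kcal/mol between them add up to the barrier of 19.2 kcal/mol in electronic energy above the separated molecules at B3LYP-D3(BJ)/def2-SVP in the gas phase. Across the whole step the calculation has a reaction energy in electronic energy between the separate, relaxed molecules of the two sides at PBE0-D3(BJ)/def2-SVP//B3LYP-D3(BJ)/def2-SVP in the gas phase that comes to -3.5 kcal/mol.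

A continuum around the molecules is a separate question. Going from the gas phase to the SMD (solvation model based on density) continuum model of acetonitrile at B3LYP-D3(BJ)/def2-SVP, in electronic energy, raises the barrier, counted from the separated molecules, by 2.1 kcal/mol. For the other solvent, going from the gas phase to the SMD (solvation model based on density) continuum model of toluene at B3LYP-D3(BJ)/def2-SVP, in electronic energy, raises the barrier, counted from the separated molecules, by 1.1 kcal/mol.

Back to the bare molecules and the choice of functional and basis: keeping the structures of the saddle point and of the minima on both sides as B3LYP-D3(BJ)/def2-SVP gave them, the barrier in electronic energy above the separated molecules in the gas phase is 19.2 kcal/mol at B3LYP-D3(BJ)/def2-SVP, 28.8 kcal/mol at B3LYP/6-31G(d), 24.2 kcal/mol at PBE0-D3(BJ)/def2-TZVP, 29.1 kcal/mol at ωB97X-D/6-311+G(d,p) and 18.3 kcal/mol at PBE0-D3(BJ)/def2-SVP. The blind forecast of 38.0 kcal/mol for the barrier in electronic energy above the separated molecules at PBE0-D3(BJ)/def2-SVP//B3LYP-D3(BJ)/def2-SVP in the gas phase was 19.7 kcal/mol too high.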